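`C=C[N:3]=[N+:4]=[N-:8].FC(F)(F)C[C:6]#[CH:2]>>C=C[n:3]1[n:4][n:8][cH:2][c:6]1CC(F)(F)F`

`C=C[N:3]=[N+:4]=[N-:8].COC(C[C:6]#[CH:2])OC>>C=C[n:3]1[n:4][n:8][cH:2][c:6]1CC(OC)OC`

The pair shown is made of two reactions of a single class: each time, from left to right as drawn, a 1,3-dipolar cycloaddition of an azide to an alkyne.

One change separates the two drawings: the trifluoromethyl group of the trifluoromethyl member is a dimethoxymethyl group in the dimethoxymethyl member. Everything else is shared, so one account serves both. Left-hand side, each time: two separate molecules. One is vinyl azide, with the vinyl group on N3 and the nitrogens running N3, N4, N8. The other is a terminal alkyne, where C2 carries the hydrogen and C6 carries the side chain. Right-hand side, each time: one molecule, with a five-membered triazole ring running N3, N4, N8, C2, C6. New on the right are two bonds, N3-C6 and N8-C2, each joining an azide end to an alkyne carbon. Gone on the right is the triple bond: C6-C2 is a ring bond there. No pair of atoms bonded on the left comes apart. Now the changed group. On the left it stands on a methylene carbon bonded to C6, so one atom lies between the group and C6, an atom whose bonds change. On the right that methylene links it to C6 as a ring atom next to N3.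

Right-hand side less left-hand side, taken between the separate, relaxed molecules of the two sides: that is either member's reaction energy; what is compared throughout is the electronic reaction energy in the gas phase; reactants and products keep the structures optimised at B3LYP-D3(BJ)/def2-SVP, at whichever level their energy is computed; lower means further towards the negative; at 1.0 kcal/mol or less apart, two reaction energies are too close to call.

The reaction energies at B3LYP-D3(BJ)/def2-SVP are -72.3 kcal/mol (the trifluoromethyl member) and -73.1 kcal/mol (the dimethoxymethyl member); neither is named as the lower, since 0.8 kcal/mol is too close to call.

For the reaction energy at B3LYP-D3(BJ)/def2-TZVP the calculation returns -64.0 kcal/mol for the trifluoromethyl member and -65.1 kcal/mol for the dimethoxymethyl member; the difference comes to 1.1 kcal/mol, and the lower value belongs to the dimethoxymethyl member.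

The difference, the dimethoxymethyl member's reaction energy less the trifluoromethyl member's, is itself a reaction energy: that of a formal exchange, the dimethoxymethyl member's reaction run forwards and the trifluoromethyl member's run backwards.

Between B3LYP-D3(BJ)/def2-SVP and B3LYP-D3(BJ)/def2-TZVP the shifts in reaction energy are +8.3 kcal/mol for the trifluoromethyl member, +8.0 kcal/mol for the dimethoxymethyl member; with its sign, the difference is -0.8 kcal/mol before and -1.1 kcal/mol after the change, 0.3 kcal/mol apart.

The count for this class covers 697 pairs built from 504 reactions: 0.5 kcal/mol is the median size of a difference's change, 8.3 kcal/mol that of a reaction energy's shift; in eight pairs out of ten the change is 0.9 kcal/mol or less; of 438 pairs with a lower member at B3LYP-D3(BJ)/def2-SVP, that member is still the lower at B3LYP-D3(BJ)/def2-TZVP in 390, the other one in none, and the call is too close in 48; this pair was itself counted for the class.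

In the case of one more pair from this class, the difference at B3LYP-D3(BJ)/def2-TZVP can be put equal to the one at B3LYP-D3(BJ)/def2-SVP, a rule that is off by 0.9 kcal/mol or less eight times out of ten; the ranking is kept in 390 of 438 ranked pairs; for a single reaction energy the median shift is 8.3 kcal/mol: at least twice a difference's 0.5 kcal/mol; the counts compare one setting with the other and give no verdict on either level.

In this pair the difference changes by 0.3 kcal/mol, within the rule's 0.9 kcal/mol; at B3LYP-D3(BJ)/def2-SVP no lower member can be named, while at B3LYP-D3(BJ)/def2-TZVP the dimethoxymethyl member lies lower.

How often such an estimate holds was counted on some computed cases of the class; for further cases it may hold less often.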